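The reaction `C=CC(=O)[C@H]1C[C@H:9]2[CH:2]=[CH:6][C@@H:5]1[N:8]=[N:1]2>>C=CC(=O)[C@H]1C[CH:9]=[CH:2][CH:6]=[CH:5]1.[N:1]#[N:8]` requires two bonds to be broken, C9-N1 and N8-C5, each joining a ring carbon to a nitrogen, and no pair of atoms that were apart becomes bonded. The reactant is built on a six-membered ring of carbon atoms. Four of these atoms run in sequence as C9, C2, C6 and C5, with a double bond between C2 and C6. Two nitrogen atoms, doubly bonded to each other, span the ring from C5 to C9, with N8 on C5 and N1 on C9. The other two ring atoms link C5 back to C9: a methine carbon next to C5 and a methylene carbon next to C9. The methine carbon bears a propenoyl group, a ketone carbonyl attached to a vinyl group, and this places the carbonyl carbon two bonds from C5. N1 and N8 leave as dinitrogen, a separate molecule with a triple bond between them. In the carbon ring, C9-C2 rises to a double bond, C5-C6 rises to a double bond, and C6-C2 drops to a single bond, giving a conjugated diene from C9 to C5 in which each of these four carbons bears one hydrogen.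

For this reaction's class there is a card (a summary in numbers, counted over reactions of one class), made from 37 reactions that we computed ourselves; as drawn, each is a retro-Diels-Alder loss of dinitrogen from the bridged adduct of an azine and an alkene or allene; they all start from the adduct of 3-methyl-1,2,4,5-tetrazine, pyridazine or a 1,2,4-triazine, and ethene, a monosubstituted alkene, an (E)-1,2-disubstituted alkene, a 1,1-disubstituted alkene or a cyclopropene; they have 9 to 12 non-hydrogen atoms in all. All energies here are electronic, at ωB97M-V/def2-TZVP//B3LYP-D3(BJ)/def2-SVP in the gas phase, and a barrier is measured from the minimum at the reactant end of the path. Half of the card's barriers lie under 10.0 kcal/mol, half over it; the middle eight tenths reach from 8.8 kcal/mol to 11.4 kcal/mol. The card checks itself: one member is left out and estimated by the median of the rest, and so each in turn; the mean miss is 0.8 kcal/mol, and for 92% of the members the estimate comes within two kcal/mol. The estimate for this reaction is 10.0 kcal/mol: the median of the members beside it. Computed for this reaction itself, the barrier is 10.0 kcal/mol. The range of eight in ten of the card's barriers has this one inside it. The estimate meets the calculated barrier to the tenth; the card's mean error is 0.8 kcal/mol. For the two breaking bonds the card keeps two counts: one of the shorter and one of the longer in each reaction; at the saddle point, the card has the shorter breaking bond (C9-N1 here) between 1.79 Å and 1.82 Å in eight of ten reactions and estimates 1.81 Å; calculated: 1.80 Å; the card has the longer breaking bond (N8-C5 here) between 1.81 Å and 1.84 Å in eight of ten reactions and estimates 1.83 Å; calculated: 1.83 Å.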